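The groups on the reacting atoms can be read straight off the drawing: `COC(=O)C[C:5](C)([CH3:6])[N+:7](C)(C)[O-:8]>>COC(=O)C[C:5](C)=[CH2:6].C[N:7](C)[OH:8]`. As drawn, from left to right, this step is a Cope elimination. The starting molecule, `COC(=O)C[C:5](C)([CH3:6])[N+:7](C)(C)[O-:8]`, is an amine oxide. C5 bears no hydrogen: its four neighbours are a methyl group, the methyl carbon C6, a methylene that leads on to the methyl ester group, and N7. N7 carries a formal positive charge and, besides C5 and O8, two methyl groups. O8 is bonded to N7 alone and carries a formal negative charge. C6 holds three hydrogens, and H6 is one of them. In this step H6-C6 breaks, H6-O8 forms and C5-N7 breaks, while C6-C5 rises to a double bond. The one molecule comes apart into two neutral ones. In `[CH2:6]=[C:5](C)CC(=O)OC`, C6 is now a terminal methylene on C5, and C5 has no bond to nitrogen. In `C[N:7](C)[OH:8]`, O8 now bears the former H6 as a hydroxyl group on a neutral N7. Both barriers are electronic energies in the gas phase, counted from the reactant at its lowest located minimum, on geometries from B3LYP-D3(BJ)/def2-SVP. This step's barrier is 18.7 kcal/mol at B3LYP-D3(BJ)/def2-SVP and 19.3 kcal/mol at B3LYP-D3(BJ)/def2-TZVP: it moves by +0.6 kcal/mol. Computed alike, 81 steps of its class show a median move of +2.8 kcal/mol; between +1.5 kcal/mol and +3.7 kcal/mol fall eight of ten moves: this step lies under the lower end of that span. Take the barrier at B3LYP-D3(BJ)/def2-SVP of a next step computed alike and add the median of its class; the barrier at B3LYP-D3(BJ)/def2-TZVP should lie within 1.3 kcal/mol of that: the sum lay that near in eight of ten or more of the steps counted. The bare distance between this step's two barriers is 0.6 kcal/mol; counting the median in, the sum is 21.5 kcal/mol, the distance 2.2 kcal/mol: outside the allowance; for this one step adding the median widens the miss. This step is not among the 81 steps counted. With the geometries unchanged, a better level, ωB97M-V/def2-TZVP, gives this step a barrier of 28.2 kcal/mol.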